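On seeing `c1ccc([N+:5](=[CH2:4])[O-:2])cc1.CS[C:8]#[C:3]C>>CS[C:8]1=[C:3](C)[CH2:4][N:5](c2ccccc2)[O:2]1`, the forecaster pictured a dipole with its negative end on O2 and its electrophilic end at C4.

As drawn, from left to right, this step is a 1,3-dipolar cycloaddition of a nitrone to an alkyne.

Partner A is `[CH2:4]=[N+:5]([O-:2])c1ccccc1`, which bears O2, C4 and N5, and partner B is `C[C:3]#[C:8]SC`, which bears C3 and C8.

Reading the drawing for myself: N5 carries the phenyl ring and a formal positive charge, O2 carries a formal negative charge, and C4 is the methylene end attached to N5. In partner B, C8 bears the methylthio group and C3 bears a methyl group. Two bonds form, C4-C3 and O2-C8. The atoms O2, N5, C4, C3 and C8 make up the five-membered ring of the product. As drawn, the triple bond between C3 and C8 ends as a ring double bond, and the double bond between C4 and N5 ends as a single bond.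

Now the forecast, which came from the structures alone. The forecaster reasoned that the sulfur lone pair of the methylthio group would push density onto the remote carbon C3. It expected C8 to be left comparatively electron-poor. The forecaster judged C4 to be the electrophilic end of the dipole and O2 the nucleophilic end. The forecaster reasoned that C3 should therefore attack C4 ahead of O2 closing onto C8. It expected a shorter C4-C3 and a longer O2-C8 at the transition state. The forecaster reasoned that the phenyl group on N5 would lengthen the oxygen-side bond a little more.

For the look of the saddle point, the forecaster reasoned that two pi bonds would become two sigma bonds and that the step would release a great deal of energy. It expected an early transition state with both forming bonds still long. For the height, the forecaster assumed a count from the complex of the two partners. It expected the sulfur donor to bring the barrier below that of an unsubstituted alkyne.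

Now for the calculation. For these notes, energies are given in free energy (harmonic, 1 atm) at ωB97M-V/def2-TZVP//B3LYP-D3(BJ)/def2-SVP in the gas phase and a barrier is counted from the complex of the two partners, unless something else is named.

What do the frontier orbitals of the separate partners look like? Partner A has the HOMO of partner A at -6.2 eV at B3LYP-D3(BJ)/def2-SVP and the LUMO of partner A at -1.6 eV at B3LYP-D3(BJ)/def2-SVP. Partner B has the HOMO of partner B at -5.8 eV at B3LYP-D3(BJ)/def2-SVP and the LUMO of partner B at 0.2 eV at B3LYP-D3(BJ)/def2-SVP. The gap from the HOMO of partner B to the LUMO of partner A at B3LYP-D3(BJ)/def2-SVP, 4.2 eV, is smaller than the gap from the HOMO of partner A to the LUMO of partner B at B3LYP-D3(BJ)/def2-SVP, 6.3 eV.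

Next, the shape of the path. Along the path the bonds change in one stage.

How long are the new bonds at the saddle point? Take the carbon-carbon bond. The optimised structure has a C4-C3 distance of 2.17 Å at the transition state. The forecast of 2.18 Å for C4-C3 came out 0.01 Å too long, which counts as a hit. In the closed ring the path ends with a C4-C3 distance of 1.51 Å at the product end of the path.

Then the carbon-oxygen bond. The computed saddle point has an O2-C8 distance of 2.30 Å at the transition state. The forecast of 2.45 Å for O2-C8 came out 0.15 Å too long, which counts as a hit. The closed ring has an O2-C8 distance of 1.37 Å at the product end of the path.

Another convention for these notes: bond orders are Wiberg bond orders in the IAO basis and charges are IAO charges, at B3LYP-D3(BJ)/def2-SVP.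

How far have the new bonds come at the saddle point? The bond order of O2-C8 at the transition state, 0.23, is smaller than that of C4-C3, 0.34. The bonds inside each partner come next. The same structure has a bond order of 1.37 for C4-N5 at the transition state, a bond order of 2.38 for C3-C8 and a bond order of 1.24 for N5-O2.

Counted as progress along the whole change, C4-C3 has made 33% of its change in bond order, and O2-C8 has made 23% of its change in bond order. On average the two forming bonds stand at 28% of their change in bond order. The blind forecast that the transition state would be early holds: the saddle point is early.

Energies remain. For the step as a whole, the calculation gives a -39.0 kcal/mol reaction energy at ωB97M-V/def2-TZVP//B3LYP-D3(BJ)/def2-SVP in the gas phase, in free energy (harmonic, 1 atm), between the minima at the two ends of the path. What remains is the height of the saddle point. The computed value is a 21.4 kcal/mol barrier at ωB97M-V/def2-TZVP//B3LYP-D3(BJ)/def2-SVP in the gas phase, in free energy (harmonic, 1 atm), above the complex of the two partners. The blind forecast of 20.0 kcal/mol for the barrier in free energy (harmonic, 1 atm) above the complex of the two partners at ωB97M-V/def2-TZVP//B3LYP-D3(BJ)/def2-SVP in the gas phase came out 1.4 kcal/mol too low, which counts as a hit.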